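The forecaster could see the structures, the bonds that change, the level and the medium, and it could see no number of the calculation. The step as drawn is `FC(F)[CH2:5][OH:9].N#Cc1ccc(C[CH:8]=[O:4])cc1>>FC(F)[CH:5]=[O:9].N#Cc1ccc(C[CH2:8][OH:4])cc1`.

As drawn, from left to right, this step is an uncatalysed transfer of two hydrogens from an alcohol to a carbonyl group.

Partner A is `[OH:9][CH2:5]C(F)F`, which bears H5, C5, H9 and O9, and partner B is `N#Cc1ccc(C[CH:8]=[O:4])cc1`, which bears O4 and C8. The difluoromethyl group stands on C5. The cyano group stands on the ring, and a methylene links that ring to C8. H5-C5 and O9-H9 break; H5-C8 and H9-O4 form. C5-O9 rises to a double bond, and C8-O4 drops to a single bond.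

How hard should this step be? The forecaster reasoned that H5 would have to leave a saturated carbon as a hydride. It reasoned that H5 would arrive at a carbonyl carbon whose pi bond was only partly broken. It expected the shift of H9 to stay close to that of H5. The forecaster argued that the difluoromethyl group should pull electron density from the bond that releases H5. It thought the cyano group should make the accepting aldehyde somewhat more electrophilic. The forecaster concluded that the barrier should stand somewhat above that of a symmetric exchange between a simple alcohol and aldehyde.

Where should the saddle point lie? The forecaster reasoned that the difluoromethyl group should also destabilise the aldehyde being formed. It judged the step to be uphill overall. The forecaster concluded that the transition state should lie on the product side and be late. H5 should stand nearer to C8 than to C5.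

How long are the bonds at the saddle point? The structure found there is a true saddle point, with a single imaginary frequency of 1476i cm-1. For the carbon that gives up H5, the calculation starts from H5-C5 at 1.11 Å at the reactant end of the path and arrives at H5-C5 at 1.34 Å at the transition state. The forecast of 1.38 Å for H5-C5 came out 0.04 Å too long, which counts as a hit.

On the other side of the same hydrogen, the optimised structures have H5-C8 at 1.11 Å at the product end of the path and H5-C8 at 1.34 Å at the transition state. The forecast of 1.32 Å for H5-C8 came out 0.02 Å too short, which counts as a hit. The second hydrogen travels between two oxygens, with O9-H9 at 1.22 Å and H9-O4 at 1.17 Å.

How far has each bond come? The bond orders are of Wiberg's kind, in the IAO basis and the charges are IAO charges, at B3LYP-D3(BJ)/def2-SVP. H5-C8 stands at 49% of its change in bond order at the transition state, and H5-C5 stands at 50% of its change in bond order. H9-O4 stands at 54% of its change in bond order, and O9-H9 stands at 53% of its change in bond order. The four forming and breaking bonds have made 52% of their change in bond order on average, with a synchronicity of 0.98 at the transition state. The blind forecast that the transition state would be late does not hold: this is a central transition state.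

What does it cost to reach that shape? What follows is electronic energy at ωB97M-V/def2-TZVP on geometries from B3LYP-D3(BJ)/def2-SVP in the gas phase, with each barrier counted from the complex of the two partners, wherever nothing else is named. The 53.3 kcal/mol of electronic energy to distort partner A, the 15.8 kcal/mol of electronic energy to distort partner B and the electronic interaction energy of -47.0 kcal/mol between them add up to the barrier of 22.1 kcal/mol in electronic energy above the separated molecules at B3LYP-D3(BJ)/def2-SVP in the gas phase. The electronic distortion energy of partner B at B3LYP-D3(BJ)/def2-SVP in the gas phase, 15.8 kcal/mol, is smaller than that of partner A, 53.3 kcal/mol.

How high is the step in the end? The balance across the whole step is a reaction energy of 5.4 kcal/mol at ωB97M-V/def2-TZVP//B3LYP-D3(BJ)/def2-SVP in the gas phase, in electronic energy, between the minima at the two ends of the path. The climb to the saddle point comes out as a barrier of 38.6 kcal/mol at ωB97M-V/def2-TZVP//B3LYP-D3(BJ)/def2-SVP in the gas phase, in electronic energy, above the complex of the two partners. The blind forecast of 42.0 kcal/mol for the barrier in electronic energy above the complex of the two partners at ωB97M-V/def2-TZVP//B3LYP-D3(BJ)/def2-SVP in the gas phase came out 3.4 kcal/mol too high.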